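`CC[N:1]=[N+:9]=[N-:8].CCOC(=O)C[C:4]#[CH:2]`

I start with the drawing. The azide is a chain of three nitrogens. N1 carries the ethyl group, N9 sits in the middle with the formal plus charge, and N8 stands at the end with the formal minus charge. The alkyne has two carbons to look at. C2 is the terminal carbon and keeps its hydrogen. C4 is the inner carbon, and a methylene links it to the ester group. The reaction as drawn runs `CC[N:1]=[N+:9]=[N-:8].CCOC(=O)C[C:4]#[CH:2]>>CCOC(=O)C[c:4]1[n:1](CC)[n:9][n:8][cH:2]1`. As drawn, from left to right, this step is a 1,3-dipolar cycloaddition of an azide to an alkyne. I read the new bonds off the product. N1-C4 forms and N8-C2 forms. That puts the nitrogen with the ethyl group next to the carbon with the ester side chain. The product holds a ring of five atoms.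

Three things stay open. How high is the barrier of this step? From which starting point do I count it? How far does the number move when the level or the medium changes?

I need an energy now. What follows is electronic energy at ωB97M-V/def2-TZVP on geometries from B3LYP-D3(BJ)/def2-SVP in the gas phase wherever nothing else is named, with each barrier counted from the separated molecules. I take the height. The calculation gives the saddle point a barrier of 17.0 kcal/mol above the separated molecules, in electronic energy at ωB97M-V/def2-TZVP//B3LYP-D3(BJ)/def2-SVP in the gas phase.

Now the starting point. The two partners can also sit together in a complex at the reactant end of the path, and that minimum is a zero of its own. I move the zero there. The same saddle point then carries a barrier of 23.0 kcal/mol above the complex of the two partners, in electronic energy at ωB97M-V/def2-TZVP//B3LYP-D3(BJ)/def2-SVP in the gas phase. How far apart do the two zeros lie at the level of the geometries? Counted from the complex of the two partners the barrier in electronic energy at B3LYP-D3(BJ)/def2-SVP in the gas phase is 8.4 kcal/mol higher than counted from the separated molecules. One caution: in a basis of this size each partner borrows the other's basis functions once the two are close, which lowers the complex and the transition state by a few kcal/mol against the separated molecules (basis-set superposition).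

I keep the geometries and turn to the level. Set side by side, the barrier in electronic energy above the separated molecules in the gas phase, always with the saddle point and the minima on both sides as optimised at B3LYP-D3(BJ)/def2-SVP, comes to 10.3 kcal/mol at B3LYP-D3(BJ)/def2-SVP, 17.3 kcal/mol at M06-2X/6-311+G(d,p), 15.0 kcal/mol at M06-2X/6-31G(d), 14.6 kcal/mol at ωB97X-D/def2-SVP and 17.0 kcal/mol at ωB97M-V/def2-TZVP. Each shift against the level of the geometries comes next. First, going from B3LYP-D3(BJ)/def2-SVP to M06-2X/6-311+G(d,p)//B3LYP-D3(BJ)/def2-SVP, in electronic energy in the gas phase, raises the barrier, counted from the separated molecules, by 7.0 kcal/mol. Next, going from B3LYP-D3(BJ)/def2-SVP to M06-2X/6-31G(d)//B3LYP-D3(BJ)/def2-SVP, in electronic energy in the gas phase, raises the barrier, counted from the separated molecules, by 4.7 kcal/mol. Then, going from B3LYP-D3(BJ)/def2-SVP to ωB97X-D/def2-SVP//B3LYP-D3(BJ)/def2-SVP, in electronic energy in the gas phase, raises the barrier, counted from the separated molecules, by 4.3 kcal/mol.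

Last come the continuum solvents, four cases in all. First, going from the gas phase to a conductor-like polarizable continuum model of acetonitrile at B3LYP-D3(BJ)/def2-SVP, in electronic energy, raises the barrier, counted from the separated molecules, by 3.6 kcal/mol. Second, going from the gas phase to the SMD (solvation model based on density) continuum model of acetonitrile at B3LYP-D3(BJ)/def2-SVP, in electronic energy, raises the barrier, counted from the separated molecules, by 2.7 kcal/mol. Third, going from the gas phase to a conductor-like polarizable continuum model of toluene at B3LYP-D3(BJ)/def2-SVP, in electronic energy, raises the barrier, counted from the separated molecules, by 2.0 kcal/mol. Fourth, going from the gas phase to the SMD (solvation model based on density) continuum model of toluene at B3LYP-D3(BJ)/def2-SVP, in electronic energy, moves the barrier, counted from the separated molecules, by 0.8 kcal/mol, which counts as about the same.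

Where does the step lead? The path shows a reaction energy of -69.7 kcal/mol between the minima at the two ends of the path, in electronic energy at B3LYP-D3(BJ)/def2-SVP in the gas phase. It also shows a reaction energy of -71.7 kcal/mol between the minima at the two ends of the path, in electronic energy at ωB97M-V/def2-TZVP//B3LYP-D3(BJ)/def2-SVP in the gas phase.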